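In `[CH3:8][OH:7].C[C:2](C)=[N:6]c1cccc(Cl)c1>>[CH2:8]=[O:7].C[CH:2](C)[NH:6]c1cccc(Cl)c1`, the bonds to be made are H8-C2 and H7-N6, and the bonds to be broken are H8-C8 and O7-H7. As drawn, from left to right, this step is an uncatalysed transfer of two hydrogens from an alcohol to an imine.

The alcohol is methanol, `[CH3:8][OH:7]`. Its carbon, C8, carries three hydrogens, of which H8 is the one that moves, and its oxygen, O7, carries H7. The other two hydrogens on C8 stand in no bond that changes. The imine is `C[C:2](C)=[N:6]c1cccc(Cl)c1`. Its carbon, C2, bears two methyl groups and no hydrogen, and it is joined to N6 by a double bond. Apart from C2, N6 has one neighbour: a ring of six carbons with a chlorine meta to the ring carbon bound to N6. N6 carries no hydrogen in the imine. Both molecules are neutral as drawn, and the equation holds no third species, neither a metal nor an acid nor a base.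

H8 leaves C8 and ends on C2, while H7 leaves O7 and ends on N6. The two hydrogens come from two bonded atoms of methanol and arrive at two bonded atoms of the imine. C8-O7 and C2-N6 are neither made nor broken as drawn; each changes its order. C8-O7 rises to a double bond, and C2-N6 drops to a single bond. The methyl groups, the ring and its chlorine take part in no change of bond. New in the products are the carbon-oxygen double bond of formaldehyde, `[CH2:8]=[O:7]`, and, in the secondary amine `C[CH:2](C)[NH:6]c1cccc(Cl)c1`, a C2 that now bears H8 and an N6 that now bears H7.

Barriers from the separated molecules, in electronic energy, in the gas phase, on geometries optimised at B3LYP-D3(BJ)/def2-SVP. The barrier of this step: 19.2 kcal/mol at B3LYP-D3(BJ)/def2-SVP; 25.8 kcal/mol at B3LYP-D3(BJ)/def2-TZVP; the move, +6.6 kcal/mol. That move has a median of +5.8 kcal/mol in its class (62 steps computed alike) and runs from +5.1 kcal/mol to +6.8 kcal/mol in eight of ten: this step lies inside that span. What to allow for on a next step of this class computed alike: 1.0 kcal/mol around the barrier at B3LYP-D3(BJ)/def2-SVP with the class's median added, as in eight of ten or more of these steps. This step's own sum, 25.0 kcal/mol, misses its barrier at B3LYP-D3(BJ)/def2-TZVP by 0.8 kcal/mol: within the allowance; with nothing added the two barriers lie 6.6 kcal/mol apart; this step is one of the 62 steps counted.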